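`COC[NH2+:1][BH3-:7].C[N:2]=[CH2:3]`

A methoxymethyl group is bonded to N1 and a methyl group to N2 in the step as drawn, `COC[NH2+:1][BH3-:7].C[N:2]=[CH2:3]>>COC[NH:1][BH2:7].C[NH:2][CH3:3]`. As drawn, from left to right, this step is a transfer of two hydrogens from an amine borane to an imine. In the amine borane `[BH3-:7][NH2+:1]COC`, N1 is bonded to B7 and bears two hydrogens, H1 among them, with a formal positive charge; B7 bears three hydrogens, H7 among them, with a formal negative charge. In the imine `[CH2:3]=[N:2]C`, N2 is double-bonded to C3, a methylene end. Two bonds break, H1-N1 and B7-H7, and two form, H1-N2 and H7-C3; C3-N2 drops to a single bond. In `[BH2:7][NH:1]COC`, N1 bears one hydrogen and B7 two, both without formal charge; in `C[NH:2][CH3:3]`, N2 bears the former H1 and C3 is a methyl carbon bearing the former H7. B3LYP-D3(BJ)/def2-SVP, gas phase, for energies, geometries and harmonic frequencies alike; in this class two molecules meet at the saddle point, and both barriers count from the separated molecules. At absolute zero the vibrations still hold energy, the zero-point energy; its change up to the saddle point corrects the electronic barrier. -1.4 kcal/mol: that is the correction of this step, whose barrier is 5.4 kcal/mol in electronic energy and 4.0 kcal/mol with zero-point energy. 113 steps of the class are counted: their median correction is -1.4 kcal/mol, and four of five run from -1.9 kcal/mol to -0.8 kcal/mol; this step's correction lies inside that range. Taking 1.4 kcal/mol off the electronic barrier of each of these steps gave the one with zero-point energy to within 0.6 kcal/mol in at least four cases in five: the margin to keep. Here: 5.4 kcal/mol less 1.4 kcal/mol leaves 4.0 kcal/mol, against 4.0 kcal/mol computed: 0.0 kcal/mol apart, inside the margin. B3LYP-D3(BJ)/def2-SVP puts this step's electronic barrier too low: on the same geometries ωB97M-V/def2-TZVP gives 13.9 kcal/mol.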